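I start with the bonds in the drawing: `C/[N+:4]([CH2-:3])=[CH:7]/c1ccc(F)cc1.FC(F)[C:2]#[CH:9]>>C[N:4]1[CH2:3][C:2](C(F)F)=[CH:9][C@@H:7]1c1ccc(F)cc1`. C7-C9 has to form. C3-C2 has to form. C7-N4 drops to a single bond. C9-C2 drops to a double bond. C3-N4 is drawn single on both sides, and I leave it at that. The step drawn here, read from left to right, is a 1,3-dipolar cycloaddition of an azomethine ylide to an alkyne.

Now I read the partners one at a time. The first is `[CH2-:3]/[N+:4](C)=[CH:7]\c1ccc(F)cc1`. N4 carries a methyl group and the formal positive charge. It stands between C3 and C7. C3 is a methylene end with the formal negative charge. C7 carries one hydrogen and a para-fluorophenyl ring. The second partner is `[CH:9]#[C:2]C(F)F`. C9 is the terminal alkyne carbon and carries one hydrogen. C2 is the inner alkyne carbon and carries the difluoromethyl group.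

So the ends of the first partner meet the two alkyne carbons: C7 goes to C9, and C3 goes to C2. I check this against the drawn product, `C[N:4]1[CH2:3][C:2](C(F)F)=[CH:9][C@@H:7]1c1ccc(F)cc1`. Its ring runs N4, C3, C2, C9, C7 and back to N4, which makes five atoms. The double bond of that ring lies between C2 and C9. The formal charges on N4 and C3 are gone from this drawing. N4 still carries its methyl group, C7 still carries the aryl ring, and C2 still carries the difluoromethyl group.

That settles the atoms. Two things are still open for me: where the transition state lies and how high it stands. I fix my terms now. Here the level is B3LYP-D3(BJ)/def2-SVP in the gas phase, energies are told in electronic energy and a barrier is measured from the complex of the two partners, save where something else is named. Bond orders are Wiberg bond orders in the IAO basis.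

Where does the transition state lie? The transition state lies at 26% of the stretch of the path in which the bonds change.

Early or late? Early or late is judged here by the bond orders: on average the two forming bonds have come 18% of their way at the transition state (early under 40%, late over 60%), which makes it early; the place on the way, in per cent of the stretch, is a second measure.

How high is the barrier? The calculation gives a 4.0 kcal/mol barrier in electronic energy above the complex of the two partners at B3LYP-D3(BJ)/def2-SVP in the gas phase, beside a 3.6 kcal/mol barrier in electronic energy above the complex of the two partners at ωB97M-V/def2-TZVP//B3LYP-D3(BJ)/def2-SVP in the gas phase.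

I put my eye on the pairs C7, C9 and C3, C2. 26% into the stretch of the path in which the bonds change, the electronic energy at B3LYP-D3(BJ)/def2-SVP in the gas phase stands at 4.0 kcal/mol above the complex of the two partners; C7-C9 is 2.50 Å long (bond order 0.19), C3-C2 is 2.47 Å long (0.19).

Then I look at C7-C9 and C3-C2. 75% into that stretch the energy stands at -31.9 kcal/mol; C7-C9 is 1.93 Å long (bond order 0.77), C3-C2 is 1.78 Å long (0.83).

The point at 75% of that stretch is not the path's end: its energy stands 46.6 kcal/mol above the minimum at the product end of the path. For the whole step I get a -78.5 kcal/mol reaction energy in electronic energy between the minima at the two ends of the path at B3LYP-D3(BJ)/def2-SVP in the gas phase.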